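The question is how high the barrier of this step stands, how long its two forming bonds are at the transition state, and what that transition state looks like.

The forecaster could see the structures of the two molecules and the bonds that change, and it could see the level and the medium; it could see no number of the calculation. The reaction as drawn is `CC(=O)c1ccc([C:5]#[N+:7][S-:4])cc1.C[C:8]#[C:6]Br>>CC(=O)c1ccc(-[c:5]2[n:7][s:4][c:6](Br)[c:8]2C)cc1`.

As drawn, from left to right, this step is a 1,3-dipolar cycloaddition of a nitrile sulfide to an alkyne.

Partner A is `CC(=O)c1ccc([C:5]#[N+:7][S-:4])cc1`, which bears S4, C5 and N7, and partner B is `C[C:8]#[C:6]Br`, which bears C6 and C8.

In partner A the aryl ring carries an acetyl group para to C5. C5 is joined to N7 by a triple bond, and N7 is joined to S4. In partner B the methyl group sits on C8 and the bromine sits on C6, at the two ends of the triple bond. Two bonds form, C5-C8 and S4-C6. The product holds a five-membered ring with one nitrogen and one sulfur in it, and the aryl ring and the bromine both stay in place.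

The forecaster reasoned that a nitrile sulfide was an unstable, high-energy dipole. It reasoned that the acetyl-bearing aryl ring should be electron-poor and should narrow the frontier-orbital gap toward the alkyne. It judged the alkyne a reasonably good partner. From these points the forecaster concluded that the barrier above the complex of the two partners should be easy to cross.

The forecaster expected C5-C8 at the transition state to sit at the distance typical of a forming carbon-carbon bond in such an addition. It expected S4-C6 to stand at a greater distance, because a forming bond to sulfur should be long and soft.

The forecaster reasoned that closing the ring should release a great deal of energy. It concluded that the transition state should resemble the reactants, with both forming bonds still long and the alkyne only mildly bent. An early transition state was what the forecaster expected.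

Now to the calculation. What follows is electronic energy at ωB97M-V/def2-TZVP on geometries from B3LYP-D3(BJ)/def2-SVP in the gas phase wherever nothing else is named, with each barrier counted from the complex of the two partners.

The geometry of the saddle point comes next. The optimised structure has a C5-C8 distance of 2.42 Å at the transition state. The forecast of 2.27 Å for C5-C8 came out 0.15 Å too short, which counts as a hit.

At the sulfur end of the dipole the contact stands at an S4-C6 distance of 2.63 Å. The forecast of 2.58 Å for S4-C6 came out 0.05 Å too short, which counts as a hit.

The closed ring has a C5-C8 distance of 1.45 Å at the product end of the path and an S4-C6 distance of 1.73 Å.

How far have the bonds come at the saddle point? The charges are IAO charges and the bond orders are of Wiberg's kind, in the IAO basis, at B3LYP-D3(BJ)/def2-SVP. The two new contacts carry a C5-C8 bond order of 0.19 at the transition state and an S4-C6 bond order of 0.24. The two multiple bonds of the partners carry a C5-N7 bond order of 2.18 and a C8-C6 bond order of 2.52. Set against the whole path, C5-C8 has made 16% of its change in bond order, and S4-C6 has made 21% of its change in bond order. On average the two forming bonds stand at 18% of their change in bond order. S4-C6 and C5-C8 are about equally far along at the transition state. Along the path the bonds change in one stage. The blind forecast that the transition state would be early holds: the saddle point is early.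

The frontier orbitals of the two partners are the next thing to read. Partner A has the HOMO of partner A at -6.0 eV at B3LYP-D3(BJ)/def2-SVP and the LUMO of partner A at -2.7 eV at B3LYP-D3(BJ)/def2-SVP. Partner B has the HOMO of partner B at -6.9 eV at B3LYP-D3(BJ)/def2-SVP and the LUMO of partner B at 0.3 eV at B3LYP-D3(BJ)/def2-SVP. The gap from the HOMO of partner A to the LUMO of partner B at B3LYP-D3(BJ)/def2-SVP, 6.3 eV, is larger than the gap from the HOMO of partner B to the LUMO of partner A at B3LYP-D3(BJ)/def2-SVP, 4.2 eV. At the saddle point charge has crossed between the two: partner A has given up 0.09 e of charge at the transition state, and partner B has taken up 0.09 e of charge at the transition state.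

The energy of reaching that geometry splits into the cost of bending each molecule and the attraction between them. The 12.9 kcal/mol of electronic energy to distort partner A, the 12.9 kcal/mol of electronic energy to distort partner B and the electronic interaction energy of -14.6 kcal/mol between them add up to the barrier of 11.2 kcal/mol in electronic energy above the separated molecules at B3LYP-D3(BJ)/def2-SVP in the gas phase.

For the step as a whole, the calculation arrives at a reaction energy in electronic energy between the minima at the two ends of the path at ωB97M-V/def2-TZVP//B3LYP-D3(BJ)/def2-SVP in the gas phase that comes to -82.3 kcal/mol.

That leaves the height asked about at the start, where the calculation gives a barrier of 20.3 kcal/mol in electronic energy above the complex of the two partners at ωB97M-V/def2-TZVP//B3LYP-D3(BJ)/def2-SVP in the gas phase. The blind forecast of 13.0 kcal/mol for the barrier in electronic energy above the complex of the two partners at ωB97M-V/def2-TZVP//B3LYP-D3(BJ)/def2-SVP in the gas phase came out 7.3 kcal/mol too low.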